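Start with what sits on the reacting atoms in the reaction as drawn: `COC(=O)CC[C:7]#[CH:4].C1CO[BH:9]O1>>COC(=O)CC/[CH:7]=[CH:4]/[B:9]1OCCO1`. The step drawn here, read from left to right, is a hydroboration of an alkyne by a free monomeric borane, boron and hydrogen adding to one side over four centres. Which molecule brings the triple bond? That is `[CH:4]#[C:7]CCC(=O)OC`, and you find the triple bond between C4 and C7. C4 is the terminal carbon and bears one hydrogen. C7 is the inner carbon and bears a chain of two methylene groups, and that chain ends in a methyl ester group. What about the other partner, `[BH:9]1OCCO1`? Its boron, B9, stands in a five-membered ring. Each of the two ring oxygens links B9 to a methylene carbon, and those two methylene carbons are bonded to each other. B9 carries one further atom, the hydrogen H9. Which atom of the alkyne takes which partner? C4-B9 forms at the terminal carbon, C7-H9 forms at the inner carbon, and B9-H9 breaks. C4-C7 drops to a double bond. What is new in the product, `COC(=O)CC/[CH:7]=[CH:4]/[B:9]1OCCO1`? C4 now bears the boron ring beside its hydrogen, C7 bears the former H9 beside the chain, and the boron ring and the chain stand trans across the double bond. Harmonic frequencies, geometries and energies all come from B3LYP-D3(BJ)/def2-SVP; ideal gases, 1 atm each, 298.15 K; both barriers are heights above the separated molecules; throughout this class two molecules meet at the saddle point. Three terms lead from the electronic barrier to the free energy of activation: zero-point energy, thermal enthalpy, and minus the temperature times the entropy, each as a change. This step has an electronic barrier of 30.0 kcal/mol; in free energy it stands at 43.7 kcal/mol: a correction of +13.7 kcal/mol. At the saddle point the two partners travel and tumble as one body; the free motion that is lost shows in the entropy term, +13.9 kcal/mol by itself. Over 126 counted steps of the class: a median correction of +12.8 kcal/mol, +11.2 kcal/mol to +14.2 kcal/mol for four in five; this step's correction lies inside that range. With only the electronic barrier of a further step in hand: add 12.8 kcal/mol, keep 1.6 kcal/mol as margin; at least four of five counted steps lay inside. The rule's answer for this step is 42.8 kcal/mol, the calculated barrier 43.7 kcal/mol; they part by 0.9 kcal/mol: inside the margin.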